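`C[C:5](C)([OH:9])/[C:4](N)=[CH:7]/N`

Look at the ring in which the bonds change: at the saddle point the reacting atoms C5, C4, C7 and O9 form a ring of four atoms. Let me show you where that ring comes from. The starting molecule is `C[C:5](C)([OH:9])/[C:4](N)=[CH:7]/N`. C5 carries two methyl groups and the hydroxyl oxygen O9, and it is joined to C4. C4 carries an amino group and is drawn with a double bond to C7, which has an amino group and a hydrogen of its own. The product is `C[C:5](C)=[C:4](N)[CH:7](N)[OH:9]`. What has moved? The hydroxyl group, as a whole, from one end of the three-carbon chain to the other.

Go through the bonds with me. C5-O9 breaks. C7-O9 forms. C4-C7 drops to a single bond, and C5-C4 rises to a double bond. That makes one bond formed, one bond broken, and the double bond shifted along the chain. O9 keeps its hydrogen throughout, as you can read off both drawings.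

Now the matter of the level. The saddle point and the minima on both sides of it were optimised at B3LYP-D3(BJ)/def2-SVP in the gas phase, and every other level you will hear about is a single point on those same structures. Before any energy appears you need the convention: energies are given in electronic energy at B3LYP-D3(BJ)/def2-SVP in the gas phase, unless something else is named, and a barrier is counted from the minimum at the reactant end of the path.

Which questions are open? How high is the barrier for passing the hydroxyl group across this ring of four atoms? And how far does that number differ when these structures are evaluated at another level?

Take the shifts to begin with, one level at a time. You start by leaving out the dispersion term while keeping the basis set: in electronic energy in the gas phase, the change from B3LYP-D3(BJ)/def2-SVP to B3LYP/def2-SVP//B3LYP-D3(BJ)/def2-SVP moves the barrier, counted from the minimum at the reactant end of the path, by 0.6 kcal/mol, which counts as about the same. Next comes another functional with another basis set: in electronic energy in the gas phase, the change from B3LYP-D3(BJ)/def2-SVP to M06-2X/def2-TZVP//B3LYP-D3(BJ)/def2-SVP raises the barrier, counted from the minimum at the reactant end of the path, by 3.1 kcal/mol. And the remaining level? There, in electronic energy in the gas phase, the change from B3LYP-D3(BJ)/def2-SVP to ωB97M-V/def2-TZVP//B3LYP-D3(BJ)/def2-SVP moves the barrier, counted from the minimum at the reactant end of the path, by 0.5 kcal/mol, which counts as about the same.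

With the shifts in hand you can look at the barriers themselves, in the same order of levels: with the saddle point and the minima on both sides kept as optimised at B3LYP-D3(BJ)/def2-SVP, the barrier in electronic energy above the minimum at the reactant end of the path in the gas phase comes to 55.1 kcal/mol at B3LYP-D3(BJ)/def2-SVP, 55.8 kcal/mol at B3LYP/def2-SVP, 58.2 kcal/mol at M06-2X/def2-TZVP and 54.6 kcal/mol at ωB97M-V/def2-TZVP.

What about the two ends of the path? The count of bonds of each kind is the same in both drawings, so the question is where the product minimum lies against the reactant minimum. At the geometry's own level the computation yields a reaction energy of -1.0 kcal/mol in electronic energy between the minima at the two ends of the path at B3LYP-D3(BJ)/def2-SVP in the gas phase. Leaving the dispersion term out, you get a reaction energy of -1.6 kcal/mol in electronic energy between the minima at the two ends of the path at B3LYP/def2-SVP//B3LYP-D3(BJ)/def2-SVP in the gas phase. The third level returns a reaction energy of -0.3 kcal/mol in electronic energy between the minima at the two ends of the path at M06-2X/def2-TZVP//B3LYP-D3(BJ)/def2-SVP in the gas phase. For the fourth you find a reaction energy of -0.3 kcal/mol in electronic energy between the minima at the two ends of the path at ωB97M-V/def2-TZVP//B3LYP-D3(BJ)/def2-SVP in the gas phase.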